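Which bonds does the step `C[C:1](=O)[O:7]/[C:8](C)=[CH:6]\[C:4](C)=[N:9]\C1CC1>>C[C:1](=O)[N:9](C1CC1)/[C:4](C)=[CH:6]\[C:8](C)=[O:7]` make and break, and how does this step stand in its class?

N9-C1 has to be made and O7-C1 has to be broken. As drawn, from left to right, this step is a 1,5-shift of an acyl group from oxygen to nitrogen.

The reactant is an enol acetate and an imine in one open chain: O7 carries the acetyl group and is joined to C8, C8 is double-bonded to C6, C6 is joined to C4, and C4 is double-bonded to N9. C8 and C4 each bear a methyl group, C6 bears one hydrogen, and N9 bears a cyclopropyl group. C1 is the carbonyl carbon of the acetyl group, with its own methyl group and its carbonyl oxygen. In the product C1 is bonded to N9, which holds three carbons: C1, C4 and the ring carbon of the cyclopropyl group. That nitrogen is at once an amide nitrogen and an enamine nitrogen. O7 has lost the acetyl group and is the oxygen of a ketone at C8. Along the chain, C6-C8 drops to a single bond and C4-C6 rises to a double bond. N9-C4 drops to a single bond and C8-O7 rises to a double bond.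

The geometries come from B3LYP-D3(BJ)/def2-SVP and stay the same at both levels; the comparison is of electronic energies in the gas phase; each reaction energy is taken between the reactant and the product, each at its lowest located minimum. This step's reaction energy is -9.6 kcal/mol at B3LYP-D3(BJ)/def2-SVP and -9.8 kcal/mol at ωB97M-V/def2-TZVP; the shift is -0.2 kcal/mol. Among the 156 steps counted for this class, the same change of level shifts the reaction energy by +2.6 kcal/mol in the median, by +0.7 kcal/mol to +3.4 kcal/mol in eight of ten; this step, one of those counted, lies under that span. With a further step of this class in hand, add 2.6 kcal/mol to its reaction energy at B3LYP-D3(BJ)/def2-SVP to estimate the one at ωB97M-V/def2-TZVP, usually to within 1.9 kcal/mol, that span's farthest reach from its median; it is the shift's spread that the margin measures: how near either level comes to the true value is another matter. Worked on this step, -9.6 kcal/mol plus 2.6 kcal/mol makes -7.0 kcal/mol; the calculation at ωB97M-V/def2-TZVP has -9.8 kcal/mol; 2.8 kcal/mol apart, outside the margin.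

How often such an estimate holds was counted on some computed cases of the class; for further cases it may hold less often.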